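The forecaster saw the drawn structures, the bonds that change, the level and the medium, and it saw no number from the calculation. It had this reaction in front of it: `C[CH2:4][C:8](=O)NC(N)[C:7](O)=[O:1]>>C[CH2:4][C:7]1(O)C(N)N[C:8](=O)[O:1]1`.

Read it the way you would read any scheme on a group meeting slide. On the left sits an open chain with two carbonyl carbons. C8 is the amide carbon and holds the ethyl group through C4, while C7 is the carboxylic acid carbon, with O1 as its carbonyl oxygen. The amide nitrogen and a carbon bearing an amino group link the two ends. On the right, C7 holds the ethyl group and keeps its hydroxyl, and O1 bridges C7 and C8. The product is a five-membered ring with one oxygen and one nitrogen in it. So the ethyl group has changed carbons: C4-C8 breaks, C4-C7 forms, C8-O1 forms, and C7-O1 drops to a single bond.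

The forecaster pictured all of this as one four-centred shift across C4, C8, O1 and C7. The forecaster judged such a transfer across a carbonyl unit to be disfavoured by symmetry. It reasoned that the migrating carbon would have to bridge two centres set well apart. The forecaster argued that the bond to be broken was a strong carbon-carbon bond with poor leaving-group character. The forecaster thought that neither the amide nitrogen nor the amine could help at C4, and that the hydroxyl on C7 would only mildly favour addition at the carbonyl, but it was mistaken about the hydroxyl, which in an acid donates into the carbonyl and disfavours addition. The forecaster concluded that the barrier should be of the kind met in thermally forbidden four-centre shifts. The forecaster expected a central transition state with a good deal of the bond reorganisation already done. At that point C4-C8 should be clearly stretched, and C8-O1 should still be long.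

Here the drawing stops and the calculation takes over. Energies are given in electronic energy at ωB97M-V/def2-TZVP//B3LYP-D3(BJ)/def2-SVP in the gas phase, unless something else is named, and a barrier is counted from the minimum at the reactant end of the path. How high is the climb? Keeping the structures of the saddle point and of the minima on both sides as B3LYP-D3(BJ)/def2-SVP gave them, the barrier in electronic energy above the minimum at the reactant end of the path in the gas phase is 88.9 kcal/mol at B3LYP-D3(BJ)/def2-SVP, 89.3 kcal/mol at M06-2X/def2-TZVP and 88.3 kcal/mol at ωB97M-V/def2-TZVP. The blind forecast of 65.0 kcal/mol for the barrier in electronic energy above the minimum at the reactant end of the path at ωB97M-V/def2-TZVP//B3LYP-D3(BJ)/def2-SVP in the gas phase lies 23.3 kcal/mol under the calculated value. For the step as a whole, the calculation reports a reaction energy of -3.7 kcal/mol in electronic energy between the minima at the two ends of the path at ωB97M-V/def2-TZVP//B3LYP-D3(BJ)/def2-SVP in the gas phase.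

Next comes the geometry of the saddle point, where the reacting atoms form a ring of four. The bond that has to go starts the path with C4-C8 measuring 1.52 Å at the reactant end of the path, and the saddle point has C4-C8 measuring 2.17 Å at the transition state. The forecast of 2.10 Å for C4-C8 is 0.07 Å shorter than the calculated value and counts as a hit. Turning to the carbon-oxygen bond that closes the ring, the path ends with C8-O1 measuring 1.38 Å at the product end of the path, and the saddle point has C8-O1 measuring 2.07 Å at the transition state. The forecast of 1.90 Å for C8-O1 is 0.17 Å shorter than the calculated value. The new carbon-carbon bond ends the path with C4-C7 measuring 1.52 Å at the product end of the path, and the saddle point has C4-C7 measuring 1.95 Å at the transition state.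

Lengths tell a chemist where the atoms are, and electron counts tell how much bonding is left. By bond order is meant the Wiberg bond order in the IAO basis, by charge the IAO charge, at B3LYP-D3(BJ)/def2-SVP. The saddle point carries a bond order of 0.49 for C4-C7 at the transition state, a bond order of 0.24 for C8-O1 and a bond order of 0.27 for C4-C8. The carbonyl link at C7 stands at a bond order of 1.30 for C7-O1. On the oxygen, the reactant end has -0.45 e on O1 at the reactant end of the path, and the saddle point has -0.58 e on O1 at the transition state. On the amide carbon, the reactant end has 0.43 e on C8 at the reactant end of the path, and the saddle point has 0.54 e on C8 at the transition state.

How far has each bond come? C4-C8 has made 73% of its change in bond order. C4-C7 has made 50% of its change in bond order, and C8-O1 has made 24% of its change in bond order. The path runs in one stage, and along the path C4-C8 changes before C8-O1. On average the three forming and breaking bonds stand at 49% of their change in bond order at the transition state. As to where the saddle point sits on the path, the blind forecast that the transition state would be central holds: the saddle point is central.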